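Student: For the step `C1CC1[N+:1](=[CH2:2])[O-:4].C/[CH:8]=[CH:6]/C(F)(F)F>>C[C@@H:8]1[CH2:2][N:1](C2CC2)[O:4][C@H:6]1C(F)(F)F`, how high is the barrier, and how far does that number differ from one level of theory to another?

Tutor: Two bonds have to be made here, C2-C8 and O4-C6. Read the labels off the structures. C2 is the methylene carbon on the positively charged nitrogen N1, and O4 is the negatively charged oxygen on that same nitrogen. C8 is the alkene carbon that carries the methyl group, and C6 is the alkene carbon that carries the trifluoromethyl group. The drawing shows no bond cut in two. C2-N1 drops to a single bond, and C8-C6 drops to a single bond. The formal charges on N1 and O4 are gone from the product, where N1, C2, C8, C6 and O4 make up a five-membered ring, and the cyclopropyl group stays on N1.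

As drawn, from left to right, this step is a 1,3-dipolar cycloaddition of a nitrone to an alkene.

Now to the calculation. The saddle point of this step and the minima on both sides were optimised at B3LYP-D3(BJ)/def2-SVP, in the gas phase. At that saddle point the reacting atoms form a ring of five atoms, and its shape is endo, with methyl as the reference group. Two other levels enter as single points on those geometries: M06-2X/def2-TZVP and ωB97X-D/6-311+G(d,p). That leaves two open questions. How high does the saddle point stand above the separated molecules? And how far apart do the numbers lie from one level to the next?

What follows is electronic energy at B3LYP-D3(BJ)/def2-SVP in the gas phase, with each barrier counted from the separated molecules, wherever nothing else is named.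

Let us take the shifts ahead of the barriers. In electronic energy in the gas phase, the change from B3LYP-D3(BJ)/def2-SVP to M06-2X/def2-TZVP//B3LYP-D3(BJ)/def2-SVP raises the barrier, counted from the separated molecules, by 6.7 kcal/mol. Then comes ωB97X-D/6-311+G(d,p): in electronic energy in the gas phase, the change from B3LYP-D3(BJ)/def2-SVP to ωB97X-D/6-311+G(d,p)//B3LYP-D3(BJ)/def2-SVP raises the barrier, counted from the separated molecules, by 5.2 kcal/mol. As for the height you asked about, in the calculation keeping the structures of the saddle point and of the minima on both sides as B3LYP-D3(BJ)/def2-SVP gave them, the barrier in electronic energy above the separated molecules in the gas phase is 7.3 kcal/mol at B3LYP-D3(BJ)/def2-SVP, 14.0 kcal/mol at M06-2X/def2-TZVP and 12.5 kcal/mol at ωB97X-D/6-311+G(d,p).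

One quantity remains, the energy between the two ends of the step. The calculation reaches a -31.8 kcal/mol reaction energy between the separate, relaxed molecules of the two sides, in electronic energy at B3LYP-D3(BJ)/def2-SVP in the gas phase. From the single points comes a -33.3 kcal/mol reaction energy between the separate, relaxed molecules of the two sides, in electronic energy at M06-2X/def2-TZVP//B3LYP-D3(BJ)/def2-SVP in the gas phase, and next to it stands a -33.4 kcal/mol reaction energy between the separate, relaxed molecules of the two sides, in electronic energy at ωB97X-D/6-311+G(d,p)//B3LYP-D3(BJ)/def2-SVP in the gas phase.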